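What sits on the atoms that react? In `CC[CH2:8][C:2]1([N+:7](=[O:9])[O-:6])CCCC1>>CC[CH:8]=[C:2]1CCCC1.[N:7](=[O:9])[OH:6]`, C2 is a carbon of the saturated ring and carries the nitro group through N7, whose oxygens are O6 and O9. Next to it stands C8, a methylene carbon that bears H8 and an ethyl group. The ring holds five carbons, and it is still there on the right-hand side.

What has to change? H8-C8 breaks and H8-O6 forms. C2-N7 breaks too, and C8-C2 rises to a double bond. The step drawn here, read from left to right, is a five-centre loss of nitrous acid from a nitroalkane.

The saddle point and the minima on both sides were optimised at B3LYP-D3(BJ)/def2-SVP, and each other level named below is a single point on those geometries. Any barrier quoted for this step is a barrier at some level, so the level has to be asked about each time. How high is the barrier, and how far does the number differ from level to level? Unless the sentence names something else, read every energy as electronic energy at B3LYP-D3(BJ)/def2-SVP in the gas phase and every barrier as measured from the reactant at its lowest located minimum.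

What does a change of basis set alone do? In electronic energy in the gas phase, the change from B3LYP-D3(BJ)/def2-SVP to B3LYP-D3(BJ)/def2-TZVP//B3LYP-D3(BJ)/def2-SVP lowers the barrier, counted from the reactant at its lowest located minimum, by 2.1 kcal/mol. And what of a level that differs in both functional and basis set? In electronic energy in the gas phase, the change from B3LYP-D3(BJ)/def2-SVP to M06-2X/def2-TZVP//B3LYP-D3(BJ)/def2-SVP raises the barrier, counted from the reactant at its lowest located minimum, by 5.3 kcal/mol. One more level of that kind has to be checked. In electronic energy in the gas phase, the change from B3LYP-D3(BJ)/def2-SVP to PBE0-D3(BJ)/def2-TZVP//B3LYP-D3(BJ)/def2-SVP raises the barrier, counted from the reactant at its lowest located minimum, by 1.4 kcal/mol. With the shifts known, what are the barriers themselves? With the saddle point and the minima on both sides kept as optimised at B3LYP-D3(BJ)/def2-SVP, the barrier in electronic energy above the reactant at its lowest located minimum in the gas phase comes to 42.0 kcal/mol at B3LYP-D3(BJ)/def2-SVP, 39.9 kcal/mol at B3LYP-D3(BJ)/def2-TZVP, 47.3 kcal/mol at M06-2X/def2-TZVP and 43.4 kcal/mol at PBE0-D3(BJ)/def2-TZVP.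

One quantity remains open: what separates the two sides once each molecule has relaxed on its own? For `CCCC1([N+](=O)[O-])CCCC1` going to `CCC=C1CCCC1` and `O=NO`, the calculation arrives at a 27.6 kcal/mol reaction energy at B3LYP-D3(BJ)/def2-SVP in the gas phase, in electronic energy, between the separate, relaxed molecules of the two sides. The same question put to the next level brings a 21.0 kcal/mol reaction energy at B3LYP-D3(BJ)/def2-TZVP//B3LYP-D3(BJ)/def2-SVP in the gas phase, in electronic energy, between the separate, relaxed molecules of the two sides. Put to the level after that, it brings a 23.2 kcal/mol reaction energy at M06-2X/def2-TZVP//B3LYP-D3(BJ)/def2-SVP in the gas phase, in electronic energy, between the separate, relaxed molecules of the two sides. The remaining level brings a 26.3 kcal/mol reaction energy at PBE0-D3(BJ)/def2-TZVP//B3LYP-D3(BJ)/def2-SVP in the gas phase, in electronic energy, between the separate, relaxed molecules of the two sides.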